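`C[C:6]#[N+:4][CH2-:5].CO[C:3]#[C:7]C>>CO[C:3]1=[C:7](C)[C:6](C)=[N:4][CH2:5]1`

`C[C:6]#[N+:4][CH2-:5].CC[C:3]#[C:7]C>>CC[C:3]1=[C:7](C)[C:6](C)=[N:4][CH2:5]1`

Each of the two reactions drawn here, read from left to right, is a 1,3-dipolar cycloaddition of a nitrile ylide to an alkyne.

The methoxy member and the ethyl member share one nitrile ylide: a methyl group stands on C6, C6 is triply bonded to the positively charged N4, and N4 is bound to the negatively charged methylene carbon C5. Each alkyne has its triple bond between C3 and C7, with a methyl group on C7. Two bonds form in each reaction, C6-C7 and C5-C3, and no bond breaks. C7-C3 becomes a double bond, as does the carbon-nitrogen triple bond of the ylide. The one group changed stands on C3: a methoxy group bound through oxygen in the methoxy member, an ethyl group bound through its methylene carbon in the ethyl member. This atom gains a bond, so the changed group stands directly on a reacting atom. Each product is a neutral five-membered ring of four carbons and one nitrogen, with one carbon-carbon and one carbon-nitrogen double bond.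

Both media use one set of geometries, optimised in the gas phase; the kind of energy and the level stay the same throughout: electronic energy, at B3LYP-D3(BJ)/def2-SVP; a gap is called only where it is larger than 1.0 kcal/mol; either member's barrier starts from the separated molecules. For the methoxy member the barrier in the gas phase is 7.9 kcal/mol, for the ethyl member it is 9.0 kcal/mol; the methoxy member's is the lower by 1.1 kcal/mol. In a conductor-like polarizable continuum model of acetonitrile the barrier is 9.7 kcal/mol for the methoxy member and 10.7 kcal/mol for the ethyl member, a gap of 1.0 kcal/mol: too close to call. With the change of medium the methoxy member's barrier moves by +1.8 kcal/mol and the ethyl member's by +1.7 kcal/mol; taken as the ethyl member's barrier less the methoxy member's, the gap is +1.1 kcal/mol in the gas phase and +1.0 kcal/mol in the conductor-like model of acetonitrile, a move of 0.1 kcal/mol. Over 242 counted pairs, made of 245 reactions of this class, the sizes of the moves have these medians: 1.8 kcal/mol for a barrier, 0.4 kcal/mol for a gap; for eight of ten gaps the move is 0.8 kcal/mol or less; of the 167 pairs with a called gap in the gas phase the order is the same in the conductor-like model of acetonitrile for 154, the other way round for none and too close to call for 13; this pair is one of those counted. With a further pair of the class in view, the gap in the gas phase carries over to the conductor-like model of acetonitrile as it is, within 0.8 kcal/mol in eight cases of ten; a single barrier is another matter: its median move, 1.8 kcal/mol, is at least twice the gap's, 0.4 kcal/mol; the 0.8 kcal/mol comes from the spread of the gaps' moves and says nothing of the error of the continuum model. Worked on this pair: a move of 0.1 kcal/mol, within the allowance of 0.8 kcal/mol; the methoxy member has the lower barrier in the gas phase; in the conductor-like model of acetonitrile the two are too close to call.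

How often such an estimate holds was counted on some computed cases of the class; for further cases it may hold less often.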